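`C[C:3](C)=[N+:4](c1ccc(Br)cc1)[BH3-:1]`

Notes to self, starting at the reacting atoms. C3 carries two methyl groups and a double bond to N4. N4 also bears B1 and a phenyl ring with a bromine para to the nitrogen. B1 holds three hydrogens, one of them H1. The step as drawn: `C[C:3](C)=[N+:4](c1ccc(Br)cc1)[BH3-:1]>>C[CH:3](C)[N:4](c1ccc(Br)cc1)[BH2:1]`.

As drawn, from left to right, this step is a hydride shift from boron to carbon in the Lewis adduct of a borane and an imine. The step starts from the Lewis adduct of the borane and the imine, and the B-N bond stays; the saddle point and the path are computed here for that adduct alone, in the gas phase.

The left side is one molecule with two formal charges, plus on N4 and minus on B1. C3 there has three neighbours, the two methyl carbons and N4, and no hydrogen. The right side is one neutral molecule with no formal charge on any atom. Its nitrogen, N4, has three single bonds, to C3, to B1 and to a ring carbon. C3 now has four neighbours and is the carbon of an isopropyl group on N4. B1 has two hydrogens and three bonds in all. Comparing the two sides, H1-C3 is the new bond and B1-H1 is gone: H1 passes from B1 to C3. C3-N4 drops to a single bond. B1 and C3 are both neighbours of N4, and the old and new partners of H1 stand two bonds apart through that nitrogen.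

All energies are electronic energies in the gas phase; only the level of the energy changes: the geometries are those of B3LYP-D3(BJ)/def2-SVP; reaction energies are differences between the reactant and the product, each at its lowest located minimum. The reaction energy of this step is -24.3 kcal/mol at B3LYP-D3(BJ)/def2-SVP, -22.8 kcal/mol at B3LYP-D3(BJ)/def2-TZVP: the reaction energy shifts by +1.5 kcal/mol. Within the class, over 90 counted steps, shifts run from +0.9 kcal/mol to +1.6 kcal/mol in eight cases of ten, with a median of +1.3 kcal/mol; this step is among those counted and lies inside that span. For a further step of this class, the class's rule gives its reaction energy at B3LYP-D3(BJ)/def2-TZVP as the one at B3LYP-D3(BJ)/def2-SVP plus 1.3 kcal/mol, with a margin of 0.4 kcal/mol, as far as that span reaches from the median; the margin is on the shift between the two levels alone, not on how accurate either level is. On this step: -24.3 kcal/mol plus 1.3 kcal/mol gives -23.0 kcal/mol, against -22.8 kcal/mol at B3LYP-D3(BJ)/def2-TZVP; the difference, 0.2 kcal/mol, is inside the margin.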